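`COC(=O)Oc1ccc[c:5]([C:6](=O)[N:2]=[N+:7]=[N-:4])c1`

On the left, the benzene ring carries two groups with one unsubstituted ring carbon between them. One is a methyl carbonate group, joined to the ring through oxygen. The other is an acyl azide group, joined through the ring carbon C5 to the carbonyl carbon C6. As drawn, the step is `COC(=O)Oc1ccc[c:5]([C:6](=O)[N:2]=[N+:7]=[N-:4])c1>>COC(=O)Oc1ccc[c:5]([N:2]=[C:6]=O)c1.[N:7]#[N:4]`. The step drawn here, read from left to right, is a Curtius rearrangement.

The left side holds one molecule, the acyl azide. The right side holds two: an aryl isocyanate and a molecule of dinitrogen, made up of N7 and N4. In the acyl azide, C6 has three neighbours: C5, its carbonyl oxygen and N2, the last joined by a single bond. N2 starts an unbranched chain of three nitrogens. It is double-bonded to N7, which carries a formal positive charge, and N7 is double-bonded to N4, which carries a formal negative charge. C5 is an aromatic carbon with two ring neighbours beside C6.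

On the product side, C5-N2 is a new bond, and the atom on C5 is a nitrogen where the left side has a carbon. C5-C6 is gone, and N2-N7 is gone. N2 now stands between C5 and C6. C6-N2 rises to a double bond, and C6 has two neighbours, N2 and its oxygen, each joined by a double bond. N7-N4 rises to a triple bond, and neither of these atoms has a formal charge in the dinitrogen.

Electronic energies in the gas phase are used throughout; reaction energies are differences between the separate, relaxed molecules of the two sides; the geometries come from B3LYP-D3(BJ)/def2-SVP and stay the same at both levels. This step's reaction energy reads -44.1 kcal/mol at B3LYP-D3(BJ)/def2-SVP and -53.2 kcal/mol at ωB97M-V/def2-TZVP; the shift is -9.1 kcal/mol. Within the class, over 224 counted steps, the same change of level shifts the reaction energy by -9.1 kcal/mol in the median, by -9.6 kcal/mol to -8.6 kcal/mol in eight of ten; this step is among those counted and lies inside that span. With a further step of this class in hand, take 9.1 kcal/mol off its reaction energy at B3LYP-D3(BJ)/def2-SVP to estimate the one at ωB97M-V/def2-TZVP, with a margin of 0.5 kcal/mol (how far the span above reaches from its median); that margin is on the change of level alone. On this step -44.1 kcal/mol less 9.1 kcal/mol gives -53.2 kcal/mol, which is the value computed at ωB97M-V/def2-TZVP to the tenth.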